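On seeing the structures, the forecaster thought of a four-membered ring coming apart into two pieces. The ring of `[H]/N=[C:1]1\[NH:9][C:7](=O)[N:3]1N` is made of C1, N9, C7 and N3. C1 carries an exocyclic imino group, C7 a carbonyl oxygen, N9 a hydrogen and N3 an amino group. Two ring bonds opposite each other are lost: N3-C7 breaks, and N9-C1 breaks. What remains is `N=[C:1]=[N:3]N` and `O=[C:7]=[NH:9]`.

Which of the two bonds would give way sooner? The forecaster reasoned that the lone pair of the amino group pushes electron density onto N3 and so weakens the attachment of N3 to the carbonyl carbon C7. It thought that the carbonyl oxygen could take up the developing character of the departing fragment. The forecaster reasoned that conjugation of the imino group and the ring nitrogen keeps C1 more tightly bound, so that N9-C1 should be the slower of the two. N3-C7 was therefore expected to be long at the saddle point, and N9-C1 was expected to be stretched only moderately. The forecaster concluded that one bond largely gone and one only loosened should put the transition state near the middle of the path. For the height, the forecaster argued that the nitrogen lone pairs would ease the cleavage, while the loss of two sigma bonds ahead of the new pi systems would still have to be paid for.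

What has to be known to test this? The starting lengths come before anything else. The calculation gives an N3-C7 distance of 1.41 Å at the reactant end of the path and an N9-C1 distance of 1.43 Å. Then the same two distances at the saddle point, where the calculation gives 1.55 Å for N3-C7 and 2.22 Å for N9-C1 at the transition state. Is this point a true saddle, and what moves in it? It has a single imaginary frequency of 329i cm-1, and of the stretching of the two breaking bonds in the imaginary mode, N9-C1 makes up 89%.

Distances alone say nothing about how much bonding is left. For that a convention is needed: by bond order is meant the Wiberg bond order in the IAO basis, by charge the IAO charge, at B3LYP-D3(BJ)/def2-SVP. On that scale N3-C7 stands at 30% of its change in bond order at the transition state, and N9-C1 stands at 79% of its change in bond order. Where does that place the saddle point as a whole? The calculation finds that on average the two breaking bonds stand at 55% of their change in bond order. Does the ring open in separate episodes? According to the calculation, the path has a single stage, and along the path N9-C1 changes before N3-C7. The guess that N9-C1 would be the slower of the two does not hold.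

Now the height, which needs its own convention: energies are given in electronic energy at ωB97M-V/def2-TZVP//B3LYP-D3(BJ)/def2-SVP in the gas phase, unless something else is named, and a barrier is counted from the minimum at the reactant end of the path. How much does the answer depend on the functional? The calculation finds that on this one geometry the barrier in electronic energy above the minimum at the reactant end of the path in the gas phase comes to 35.4 kcal/mol at B3LYP-D3(BJ)/def2-SVP, 37.4 kcal/mol at M06-2X/def2-TZVP and 37.9 kcal/mol at ωB97M-V/def2-TZVP. The far end of the path lies at a reaction energy of 14.9 kcal/mol in electronic energy between the minima at the two ends of the path at ωB97M-V/def2-TZVP//B3LYP-D3(BJ)/def2-SVP in the gas phase.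

The guesses can now be taken one at a time. On the bond at the carbonyl carbon: the blind forecast of 2.05 Å for N3-C7 at the transition state came out 0.50 Å too long. On the bond at the imino carbon: the forecast of 1.75 Å for N9-C1 came out 0.47 Å too short. On the place of the saddle point along the path: the blind forecast that the transition state would be central holds: the saddle point is central. On the height: the blind forecast of 34.0 kcal/mol for the barrier in electronic energy above the minimum at the reactant end of the path at ωB97M-V/def2-TZVP//B3LYP-D3(BJ)/def2-SVP in the gas phase came out 3.9 kcal/mol too low.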